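Both molecules carry a nitrogen directly on a carbon of a carbon-carbon double bond. In `C=[CH:3][N:7](C)C` that nitrogen is N7, which bears two methyl groups and stands on C3, the inner carbon of a vinyl group with a methylene end. In `ON[CH:6]=[CH2:1]` the nitrogen of a hydroxyamino group stands on C6, and the double bond of C6 runs to C1, an unsubstituted methylene end. The reaction as drawn is `C=[CH:3][N:7](C)C.ON[CH:6]=[CH2:1]>>C=[CH:3][CH:6](NO)[CH2:1][N:7](C)C`. What changes in this step is this: a carbon-carbon bond forms, a carbon-nitrogen bond forms, a carbon-nitrogen bond breaks and a carbon-carbon double bond becomes a single bond; the class of this step holds steps that start from two molecules, taken from a public data set and computed anew, that share one pattern of such changes with it. Membership goes by the changing bonds and by which of them share an atom, not by what else the molecules bear; the largest member has 10 non-hydrogen atoms. C3 and C6 each bear one hydrogen, C1 bears two, and N7 bears none. C3-C6 forms and links the two molecules through their nitrogen-bearing carbons. N7-C1 forms as a further link, at the methylene end of the other molecule. N7-C3 breaks, and C6-C1 drops to a single bond. The reacting atoms C3, C6, C1 and N7 form a ring of four atoms at the saddle point. In `C=[CH:3][CH:6]([CH2:1][N:7](C)C)NO` C6 bears the vinyl group through C3, the hydroxyamino group, one hydrogen and C1, and C1 is a methylene carbon between C6 and the dimethylamino group. Measured from the separated molecules, the two barriers share one level, B3LYP-D3(BJ)/def2-SVP, which also gave geometries and harmonic frequencies; each gas counts as ideal, 1 atm, 298.15 K; in this class two molecules meet at the saddle point. The Gibbs free energy of activation is the electronic barrier plus the changes in zero-point energy and thermal enthalpy, plus the entropy term, which is minus the temperature times the change in entropy. This step's barrier: 58.1 kcal/mol in electronic energy, 71.8 kcal/mol in free energy; the correction is +13.7 kcal/mol. Taken alone the entropy term amounts to +13.6 kcal/mol; joining two freely moving molecules into one unit at the saddle point trades translation and rotation for vibration. 210 steps counted for the class: a median correction of +14.1 kcal/mol, four in five between +12.6 kcal/mol and +15.5 kcal/mol; this step's correction lies inside that range. Adding 14.1 kcal/mol to the electronic barrier of each of these steps gave the one in free energy to within 1.5 kcal/mol in at least four cases in five: the margin to keep. For this step the sum is 72.2 kcal/mol, the computed barrier 71.8 kcal/mol: a gap of 0.4 kcal/mol, inside the margin.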